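`C1CC(C[S@H+:1][SiH2-:5])C1`

Groups first, straight off the drawing: S1 carries a cyclobutylmethyl group and Si5 carries two unnamed hydrogens in `C1CC(C[S@H+:1][SiH2-:5])C1>>C1CC(C[S:1][SiH3:5])C1`. The step drawn here, read from left to right, is a shift of a hydrogen from sulfur to silicon in the Lewis adduct of a silylene with a single thiol molecule, the second half of the insertion into the S-H bond, computed in the gas phase. On the left, S1 has three neighbours, namely H1, Si5 and the methylene carbon of that group, and it is drawn with a positive formal charge and a stereo mark. Si5, right next to it, bears the negative formal charge. The methylene carbon joins a four-membered carbon ring that has no other substituent. Si5-H1 forms and S1-H1 breaks. On the right, both formal charges are gone: S1 is a neutral sulfur with two neighbours, the methylene carbon and Si5, and its stereo mark is gone as well. Si5 is a neutral silicon with three hydrogens, the former H1 among them. The product is a silyl sulfide. All barriers rest on electronic energies from B3LYP-D3(BJ)/def2-SVP; every structure stays as optimised in the gas phase; a solvent model changes the energy alone; the zero of every barrier is the reactant at its lowest located minimum. In the gas phase this step's barrier is 16.2 kcal/mol; in a conductor-like polarizable continuum model of toluene it is 18.6 kcal/mol: the change of medium shifts the barrier by +2.4 kcal/mol. Across the 141 steps counted in this class, eight of ten shifts lie from +1.5 kcal/mol to +2.4 kcal/mol, around a median of +2.0 kcal/mol; this step belongs to those counted and lies at the upper edge of that span. When a further step of the class is taken up, its barrier in the gas phase plus 2.0 kcal/mol stands for the one in the conductor-like model of toluene; the margin on that is 0.5 kcal/mol, the farthest that the span runs from its median; such a margin leaves the continuum model's own error aside. Worked through for this step, 16.2 kcal/mol plus 2.0 kcal/mol equals 18.2 kcal/mol, while the conductor-like model of toluene gives 18.6 kcal/mol, so that 0.4 kcal/mol lies between the two, inside the margin; without the 2.0 kcal/mol of the rule the gap is 2.4 kcal/mol.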